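How far along its path does the saddle point of the step `COC[N:8]=[N+:6]=[N-:2].C1[CH:5]=[CH:3]1>>COC[N:8]1[N:6]=[N:2][C@@H:3]2C[C@H:5]12` lie, and where does that place the step among the others of its class?

At the saddle point the reacting atoms form a ring of five atoms: N8, N6 and N2 of the azide, then C3 and C5 of the alkene.

As drawn, from left to right, this step is a 1,3-dipolar cycloaddition of an azide to an alkene.

The azide is `COC[N:8]=[N+:6]=[N-:2]`, methoxymethyl azide. Its three nitrogen atoms form a chain. N8 stands at one end and is bonded to a methylene carbon, and that carbon is bonded to the oxygen of a methoxy group. N6 stands in the middle of the chain and carries a formal positive charge. N2 stands at the other end, carries a formal negative charge and bears no substituent.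

The alkene is `[CH:3]1=[CH:5]C1`, cyclopropene. Its three-membered ring consists of C3, C5 and one methylene carbon, and the double bond C5-C3 lies inside that ring. C3 and C5 each bear one hydrogen atom and are each bonded to the ring methylene carbon, so the two alkene carbons carry the same groups as drawn.

Two bonds form in this step: N8-C5 and N2-C3. No bond breaks as drawn. C5-C3 drops to a single bond, and N8-N6 drops to a single bond. N6-N2 is drawn as a double bond on both sides of the arrow.

The product is `COC[N:8]1[N:6]=[N:2][C@@H:3]2C[C@@H:5]21`, a bicyclic compound. Its five-membered ring consists of N8, N6, N2, C3 and C5, and its three-membered ring consists of C3, C5 and the methylene carbon. The two rings share the bond C5-C3. The product carries no formal charges.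

At the reacting atoms the product bears the following groups. N8 keeps the methoxymethyl group and is now bonded to C5 and N6. N2 is bonded to N6 and C3 and has no substituent. C3 and C5 each keep one hydrogen atom and the bond to the methylene carbon, and both are drawn as stereocentres.

At B3LYP-D3(BJ)/def2-SVP in the gas phase: electronic energies, counted from the complex of the two partners; a bond's progress is the share made of its change in Wiberg bond order between the path's two ends.

12.5 kcal/mol up to the saddle point, -49.2 kcal/mol from end to end of the path.

The saddle point has N8-C5 at 2.22 Å (bond order 0.26) and N2-C3 at 2.26 Å (bond order 0.27).

There the two forming bonds have come 25% of their way on the mean; in its class, 434 steps computed alike, the median is 35% and eight of ten lie between 26% and 39%: this step lies at the lower edge of that span, within a point of its end.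

Up to a reaction energy of -21.0 kcal/mol, their median, these steps make up the more downhill half, with saddle points at a median of 34%; the other half at 37%: in this class the bonds have come less far at the saddle points of the more downhill steps; this step is of the more downhill half.

Three classes, computed alike and ordered by their median reaction energies, each with that median and, behind it, the median of how far the bonds have come at its saddle points: 274 steps of the kind a retro-Diels-Alder loss of dinitrogen from a 3,6-dihydropyridazine to a diene: -31.5 kcal/mol, 38%; this step's own class, 434 steps: -21.0 kcal/mol, 35%; 90 steps of the kind a retro-Diels-Alder loss of an alkyne from a 7-oxanorbornadiene to a furan: +11.2 kcal/mol, 60%.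

A next step of this step's class has 9 points to allow for around the class's median: eight of ten or more of its steps keep within that; less far the more downhill that next step is.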